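In `[N-:4]=[N+:9]=[O:7].CC(C)(C)O[CH:8]=[C:3](C)C>>CC(C)(C)O[C@@H:8]1[O:7][N:9]=[N:4][C:3]1(C)C`, the bonds to be made are O7-C8 and N4-C3. As drawn, from left to right, this step is a 1,3-dipolar cycloaddition of nitrous oxide to an alkene. The left side holds two molecules. Nitrous oxide, `[N-:4]=[N+:9]=[O:7]`, is a chain of three atoms with N9 in the middle, N4 at one end and O7 at the other; N4 carries a formal negative charge and N9 a formal positive charge. The alkene, `C[C:3](C)=[CH:8]OC(C)(C)C`, has its double bond between C8 and C3. C8 carries one hydrogen and a tert-butoxy group, attached through its oxygen, and C3 carries two methyl groups. The right side is one molecule, `CC(C)(C)O[C@@H:8]1[O:7][N:9]=[N:4][C:3]1(C)C`, a five-membered ring that runs O7, N9, N4, C3, C8 and back to O7, with a double bond between N9 and N4. No bond is cut through altogether: O7-N9 drops to a single bond, and C8-C3 drops to a single bond. Both formal charges are gone on the product side. C8 now has four different partners, namely hydrogen, O7, the tert-butoxy oxygen and C3, and is drawn with a defined configuration. C3 carries N4 and C8 beside its two methyl groups. The geometries come from B3LYP-D3(BJ)/def2-SVP and stay the same at both levels; the comparison is of electronic energies in the gas phase; each reaction energy is taken between the separate, relaxed molecules of the two sides. This step's reaction energy reads -12.8 kcal/mol at B3LYP-D3(BJ)/def2-SVP and -8.4 kcal/mol at B3LYP-D3(BJ)/def2-TZVP; the shift is +4.4 kcal/mol. Over 152 counted steps of this class, the shift has a median of +4.0 kcal/mol, eight of ten from +3.4 kcal/mol to +4.7 kcal/mol; this step, one of those counted, lies inside that span. With a further step of this class in hand, add 4.0 kcal/mol to the value at B3LYP-D3(BJ)/def2-SVP, and the result estimates that step's reaction energy at B3LYP-D3(BJ)/def2-TZVP, give or take 0.7 kcal/mol, as far as that span reaches from the median; what the margin covers is the shift's spread among the counted steps, not the error of either level. For this step the rule yields -12.8 kcal/mol plus 4.0 kcal/mol, that is -8.8 kcal/mol, where B3LYP-D3(BJ)/def2-TZVP gives -8.4 kcal/mol, a gap of 0.4 kcal/mol, inside the margin. On the same geometries the more reliable ωB97M-V/def2-TZVP gives this step a reaction energy of -18.6 kcal/mol.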